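`C[c:8]1oc(=O)[cH:6][cH:7][cH:9]1.CS[C:1]#[CH:4]>>CS[C:1]1=[CH:4][C@:8]2(C)OC(=O)[C@H:6]1[CH:7]=[CH:9]2`

`C[c:8]1oc(=O)[cH:6][cH:7][cH:9]1.FC(F)(F)[C:1]#[CH:4]>>C[C@:8]12OC(=O)[C@H:6]([CH:7]=[CH:9]1)[C:1](C(F)(F)F)=[CH:4]2`

The pair shown is made of two reactions of a single class: each time, from left to right as drawn, a Diels-Alder reaction of a 2-pyrone with an alkyne.

Both reactions start from the same pyrone, a six-membered ring that holds one oxygen atom and a carbonyl group. A methyl group stands on C8, the ring carbon bonded to that oxygen; C6 is the ring carbon bonded to the carbonyl carbon, and C7 and C9 link C6 to C8. The other molecule on the left-hand side of the methylthio member and of the trifluoromethyl member is a terminal alkyne with the triple bond C1-C4, and C4 carries hydrogen. The right-hand side of each member is one bicyclic molecule, in which a six-membered ring of carbon atoms is bridged by the ester group. Two bonds form, the same in both members: C6-C1 and C8-C4. No bond is gone between any two atoms. C1-C4 is a double bond on the right-hand side, C7-C9 rises to a double bond, and C6-C7 and C9-C8 each drop to a single bond. The one group that is changed stands on C1: a methylthio group, joined through sulfur, in the methylthio member, and a trifluoromethyl group, joined through its carbon, in the trifluoromethyl member. On both sides of each reaction it is attached directly to C1, an atom whose bonds change; on the right-hand side that atom also bears the new bond to C6.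

The four numbers rest on the structures optimised at B3LYP-D3(BJ)/def2-SVP; which member has the lower, that is the more negative, reaction energy is said only for differences above 1.0 kcal/mol; a reaction energy is, for both members, the difference between the separate, relaxed molecules of the two sides, left-hand side subtracted from right-hand side; what is compared throughout is the electronic reaction energy in the gas phase. At M06-2X/def2-TZVP, -35.4 kcal/mol is computed as the reaction energy of the methylthio member, -39.8 kcal/mol as that of the trifluoromethyl member, so that the trifluoromethyl member lies 4.4 kcal/mol lower. At ωB97M-V/def2-TZVP the methylthio member shows a reaction energy of -40.2 kcal/mol, the trifluoromethyl member one of -44.4 kcal/mol; the trifluoromethyl member's reaction energy is the lower of the two, by 4.2 kcal/mol. Run the trifluoromethyl member's reaction forwards and the methylthio member's backwards, on paper: the energy of that exchange is the trifluoromethyl member's reaction energy less the methylthio member's. Between M06-2X/def2-TZVP and ωB97M-V/def2-TZVP the shifts in reaction energy are -4.8 kcal/mol for the methylthio member, -4.6 kcal/mol for the trifluoromethyl member; the difference reads -4.4 kcal/mol at M06-2X/def2-TZVP and -4.2 kcal/mol at ωB97M-V/def2-TZVP and so changes by 0.2 kcal/mol. The count for this class covers 550 pairs built from 320 reactions: a pair's difference changes by a median of 0.5 kcal/mol, against 4.8 kcal/mol for a reaction energy alone, both as sizes; in eight pairs out of ten the change is 0.8 kcal/mol or less; of 435 pairs with a lower member at M06-2X/def2-TZVP, that member is still the lower at ωB97M-V/def2-TZVP in 402, the other one in none, and the call is too close in 33; this pair was itself counted for the class. For a pair of the class that was not counted, take the difference at ωB97M-V/def2-TZVP to be its value at M06-2X/def2-TZVP: within 0.8 kcal/mol of that value eight times out of ten; in 402 of the 435 ranked pairs the lower member stays the same; single reaction energies are shifted at least twice as much, 4.8 kcal/mol against 0.5 kcal/mol in the median; the accuracy of either level is not what these counts test. This pair's own difference changes by 0.2 kcal/mol between the two settings, within the rule's 0.8 kcal/mol; at M06-2X/def2-TZVP as at ωB97M-V/def2-TZVP, the lower reaction energy belongs to the trifluoromethyl member.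

How often such an estimate holds was counted on some computed cases of the class; for further cases it may hold less often.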